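How high is the barrier of the step `C1CC1[N+:7](=[CH2:5])[O-:6].CC(=O)N(C)C[C:8]#[CH:9]>>CC(=O)N(C)C[C:8]1=[CH:9][O:6][N:7](C2CC2)[CH2:5]1`, how long are the two forming bonds at its transition state, and where along the path does that transition state lie?

The forecaster could see the drawn structures and the bonds that change; it could see no number from the calculation. As drawn, from left to right, this step is a 1,3-dipolar cycloaddition of a nitrone to an alkyne. Partner A is `[CH2:5]=[N+:7]([O-:6])C1CC1`, which bears C5, O6 and N7, and partner B is `[CH:9]#[C:8]CN(C)C(C)=O`, which bears C8 and C9.

In partner A, C5 is the methylene end of the nitrone, O6 is its oxygen, and N7 is the nitrogen that carries the cyclopropyl group. In partner B, C9 is the terminal alkyne carbon with its hydrogen, and C8 carries a methylene joined to the amide nitrogen. Two bonds form, C5-C8 and O6-C9, and the product carries a five-membered ring. C5-N7 is drawn double in partner A and single in the product. C8-C9 is drawn triple in partner B and double in the product.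

The forecaster reasoned that joining C5 to the internal carbon C8 and O6 to the terminal carbon C9 was the less common direction for a monosubstituted alkyne. It expected that direction to raise the barrier a little above that of a typical addition of this kind. The forecaster thought the cyclopropyl group would be mostly a spectator. It also judged that the amide nitrogen, insulated by one methylene, would only weakly polarize the triple bond. Its barrier estimate was for a simple alkyl nitrone and an unactivated alkyne, counted from the complex of the two partners. The forecaster expected C5-C8 to be the shorter of the two forming distances at the saddle point, since it mistook the nitrone carbon for the more nucleophilic end, which in a nitrone is the oxygen, and thought C8 the more electrophilic site. It reasoned that a stiff triple bond would give a transition state with both distances still open. The forecaster concluded that the transition state would be central on the path.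

Now the calculation. It locates a saddle point with a single imaginary frequency of 416i cm-1. The optimised structure has C5-C8 at 2.21 Å at the transition state, and the forecast of 2.25 Å for C5-C8 was 0.04 Å too long, which counts as a hit. The carbon-oxygen contact stands as O6-C9 at 2.08 Å, and the forecast of 2.40 Å for O6-C9 was 0.32 Å too long. The ring closes at the end of the path with C5-C8 at 1.51 Å at the product end of the path and O6-C9 at 1.36 Å.

How far have the bonds come at the saddle point? Here the bond orders are of Wiberg's kind, in the IAO basis and the charges are IAO charges, at B3LYP-D3(BJ)/def2-SVP. The two new contacts have C5-C8 with a bond order of 0.34 at the transition state and O6-C9 with a bond order of 0.34. Elsewhere among the reacting atoms the saddle point has C5-N7 with a bond order of 1.40, C8-C9 with a bond order of 2.48 and N7-O6 with a bond order of 1.22. C5-C8 stands at 34% of its change in bond order, and O6-C9 stands at 30% of its change in bond order. On average the two forming bonds stand at 32% of their change in bond order. The blind forecast that the transition state would be central does not hold: the saddle point is early. Along the path the bonds change in one stage, and the step has a synchronicity of 0.95 at the transition state.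

For the frontier orbitals, the gap from the HOMO of partner B to the LUMO of partner A at B3LYP-D3(BJ)/def2-SVP, 6.0 eV, is smaller than the gap from the HOMO of partner A to the LUMO of partner B at B3LYP-D3(BJ)/def2-SVP, 6.5 eV.

Last comes the energy. For all that remains, energies are given in electronic energy at ωB97M-V/def2-TZVP//B3LYP-D3(BJ)/def2-SVP in the gas phase and a barrier is counted from the complex of the two partners, unless something else is named. The step as a whole carries a reaction energy that comes to -44.2 kcal/mol between the minima at the two ends of the path, in electronic energy at ωB97M-V/def2-TZVP//B3LYP-D3(BJ)/def2-SVP in the gas phase. On the cost of reaching the saddle point, the 17.0 kcal/mol of electronic energy to distort partner A, the 11.8 kcal/mol of electronic energy to distort partner B and the electronic interaction energy of -19.9 kcal/mol between them add up to the barrier of 8.9 kcal/mol in electronic energy above the separated molecules at B3LYP-D3(BJ)/def2-SVP in the gas phase. The step itself has a barrier that comes to 18.3 kcal/mol above the complex of the two partners, in electronic energy at ωB97M-V/def2-TZVP//B3LYP-D3(BJ)/def2-SVP in the gas phase. The blind forecast of 18.5 kcal/mol for the barrier in electronic energy above the complex of the two partners at ωB97M-V/def2-TZVP//B3LYP-D3(BJ)/def2-SVP in the gas phase was 0.2 kcal/mol too high, which counts as a hit.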